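`CC(C)(C)[N:5]=[N+:1]=[N-:7].C[C:2]([N+](=O)[O-])=[CH2:3]`

The question is what "the barrier" of this one step means, given that one saddle point can be quoted as several different numbers. The ring in which the bonds change has five atoms, N5, N1 and N7 of the azide and C3 and C2 of the alkene, as the reaction drawn here lays out: `CC(C)(C)[N:5]=[N+:1]=[N-:7].C[C:2]([N+](=O)[O-])=[CH2:3]>>CC(C)(C)[N:5]1[N:1]=[N:7][CH2:3][C@@:2]1(C)[N+](=O)[O-]`. As drawn, from left to right, this step is a 1,3-dipolar cycloaddition of an azide to an alkene.

Two bonds form, N5-C2 and N7-C3. C2-C3 drops to a single bond. N5-N1 drops to a single bond. The product holds N5, N1, N7, C3 and C2 in one five-membered ring, with the tert-butyl group on N5 and both the methyl and the nitro group on C2.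

How high is the barrier of this step? And what becomes of that number when the kind of energy, the level or the medium is changed? A convention is needed to begin: unless something else is named, an energy here is an electronic energy at ωB97M-V/def2-TZVP on geometries from B3LYP-D3(BJ)/def2-SVP in the gas phase and a barrier is counted from the separated molecules. On that footing, the step has a barrier that comes to 17.7 kcal/mol in electronic energy above the separated molecules at ωB97M-V/def2-TZVP//B3LYP-D3(BJ)/def2-SVP in the gas phase.

Now the kinds of energy, one at a time. Zero-point energy comes next, and the step has a barrier that comes to 19.1 kcal/mol in electronic energy with zero-point energy above the separated molecules at ωB97M-V/def2-TZVP//B3LYP-D3(BJ)/def2-SVP in the gas phase. The enthalpy of activation is the difference in enthalpy between the saddle point and the separated molecules. For enthalpy, the step has a barrier that comes to 18.4 kcal/mol in enthalpy above the separated molecules at ωB97M-V/def2-TZVP//B3LYP-D3(BJ)/def2-SVP in the gas phase. Free energy comes next, and here the step has a barrier that comes to 32.8 kcal/mol in free energy (harmonic, 1 atm) above the separated molecules at ωB97M-V/def2-TZVP//B3LYP-D3(BJ)/def2-SVP in the gas phase. The treatment of the low modes is a further choice, which gives a barrier that comes to 33.0 kcal/mol in free energy (low modes after Grimme, 1 atm) above the separated molecules at ωB97M-V/def2-TZVP//B3LYP-D3(BJ)/def2-SVP in the gas phase. The standard state is another choice, and the step then has a barrier that comes to 30.9 kcal/mol in free energy (harmonic, 1 M) above the separated molecules at ωB97M-V/def2-TZVP//B3LYP-D3(BJ)/def2-SVP in the gas phase. Both choices at once give a barrier that comes to 31.1 kcal/mol in free energy (low modes after Grimme, 1 M) above the separated molecules at ωB97M-V/def2-TZVP//B3LYP-D3(BJ)/def2-SVP in the gas phase.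

What happens when the geometries stay and the method changes? Level after level on the same structures (the saddle point and the minima on both sides, from B3LYP-D3(BJ)/def2-SVP), the barrier in electronic energy above the separated molecules in the gas phase reads 10.4 kcal/mol at B3LYP-D3(BJ)/def2-SVP, 13.7 kcal/mol at M06-2X/6-31G(d), 19.9 kcal/mol at M06-2X/def2-TZVP, 14.8 kcal/mol at PBE0-D3(BJ)/def2-TZVP and 17.7 kcal/mol at ωB97M-V/def2-TZVP. Taking the methods in turn, set against B3LYP-D3(BJ)/def2-SVP, M06-2X/6-31G(d)//B3LYP-D3(BJ)/def2-SVP raises the barrier, counted from the separated molecules, by 3.3 kcal/mol; both barriers are in electronic energy in the gas phase. Then, set against B3LYP-D3(BJ)/def2-SVP, M06-2X/def2-TZVP//B3LYP-D3(BJ)/def2-SVP raises the barrier, counted from the separated molecules, by 9.5 kcal/mol; both barriers are in electronic energy in the gas phase. Likewise, set against B3LYP-D3(BJ)/def2-SVP, PBE0-D3(BJ)/def2-TZVP//B3LYP-D3(BJ)/def2-SVP raises the barrier, counted from the separated molecules, by 4.4 kcal/mol; both barriers are in electronic energy in the gas phase.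

What becomes of the barrier once a solvent enters? For acetonitrile, at B3LYP-D3(BJ)/def2-SVP, in electronic energy, a conductor-like polarizable continuum model of acetonitrile in place of the gas phase raises the barrier, counted from the separated molecules, by 2.4 kcal/mol. Beside it, at B3LYP-D3(BJ)/def2-SVP, in electronic energy, the SMD (solvation model based on density) continuum model of acetonitrile in place of the gas phase raises the barrier, counted from the separated molecules, by 1.1 kcal/mol. For toluene, at B3LYP-D3(BJ)/def2-SVP, in electronic energy, a conductor-like polarizable continuum model of toluene in place of the gas phase raises the barrier, counted from the separated molecules, by 1.3 kcal/mol. Beside that, at B3LYP-D3(BJ)/def2-SVP, in electronic energy, the SMD (solvation model based on density) continuum model of toluene in place of the gas phase moves the barrier, counted from the separated molecules, by 0.4 kcal/mol: the two values count as about the same.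

Where does the step lead? The path shows a reaction energy that comes to -15.4 kcal/mol in electronic energy between the minima at the two ends of the path at B3LYP-D3(BJ)/def2-SVP in the gas phase. The calculation reports a reaction energy that comes to -20.8 kcal/mol in electronic energy between the minima at the two ends of the path at ωB97M-V/def2-TZVP//B3LYP-D3(BJ)/def2-SVP in the gas phase.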